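The 3-cyanophenyl member is drawn as `C[N+:3]([B-:7](F)(F)[CH2:5][C:9](c1cccc(C#N)c1)=[CH2:1])=[CH2:4]>>C[N:3]([B:7](F)F)[CH2:4][CH2:1][C:9](c1cccc(C#N)c1)=[CH2:5]`, and the dimethoxymethyl member as `COC(OC)[C:9](=[CH2:1])[CH2:5][B-:7](F)(F)[N+:3](C)=[CH2:4]>>COC(OC)[C:9]([CH2:1][CH2:4][N:3](C)[B:7](F)F)=[CH2:5]`. Each of the two reactions drawn here, read from left to right, is a transfer of the allyl group from boron to the imine carbon within the adduct of an allylborane with an imine, over a ring of six, giving an aminoborane.

The single change between the two structures is the group on C9: the 3-cyanophenyl member carries there a benzene ring with a cyano group at the meta position, and the dimethoxymethyl member a carbon bearing one hydrogen and two methoxy groups. Everything else in the drawings is identical. Each reactant is a neutral molecule with two formal charges, positive on N3 and negative on B7. N3 bears a methyl group, a double bond to the methylene C4, and the bond to B7. B7 bears two fluorines and the methylene C5. C5 is joined to C9, and C9 is joined by a double bond to the terminal methylene C1. In both members the new bond C1-C4 forms and C5-B7 breaks. C9-C5 rises to a double bond, C1-C9 drops to a single bond and N3-C4 drops to a single bond. C9 belongs to neither C1-C4 nor C5-B7; it is the neighbour of C1 and of C5, and the changed group is attached to it. Each product is an uncharged aminoborane: N3 bears the methyl group, C4 and B7, B7 keeps its two fluorines, and a chain from C4 through C1 ends at C9, which now carries the methylene C5 by a double bond along with the changed group.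

Which barrier is the lower is said only for gaps over 1.0 kcal/mol; the zero of both barriers is the reactant at its lowest located minimum; the geometries come from the gas phase for both media; the numbers compared are electronic energies at B3LYP-D3(BJ)/def2-SVP. The 3-cyanophenyl member's barrier stands at 4.7 kcal/mol and the dimethoxymethyl member's at 6.2 kcal/mol in the gas phase; the gap is 1.5 kcal/mol, and the lower barrier is the 3-cyanophenyl member's. In a conductor-like polarizable continuum model of acetonitrile the barrier is 6.2 kcal/mol for the 3-cyanophenyl member and 7.5 kcal/mol for the dimethoxymethyl member; the 3-cyanophenyl member's is the lower by 1.3 kcal/mol. The change from the gas phase to the conductor-like model of acetonitrile moves the 3-cyanophenyl member's barrier by +1.5 kcal/mol and the dimethoxymethyl member's by +1.3 kcal/mol; the dimethoxymethyl member's barrier less the 3-cyanophenyl member's makes a gap of +1.5 kcal/mol before the change and of +1.3 kcal/mol after, a move of 0.2 kcal/mol. Across 182 counted pairs of 134 reactions in this class, by size, the median move is 2.0 kcal/mol for a barrier and 0.5 kcal/mol for a gap, and eight gaps of ten move by 1.0 kcal/mol or less; of the 117 pairs with a called gap in the gas phase the order is the same in the conductor-like model of acetonitrile for 102, the other way round for none and too close to call for 15; this pair is among those counted. Turning to a further pair of the class, the gap in the conductor-like model of acetonitrile is estimated as the gap in the gas phase, plus or minus 1.0 kcal/mol in eight cases of ten; against a gap's 0.5 kcal/mol, a barrier's own median move is 2.0 kcal/mol: twice as much or more; the 1.0 kcal/mol comes from the spread of the gaps' moves and says nothing of the error of the continuum model. This pair's own move of the gap, 0.2 kcal/mol, lies within the 1.0 kcal/mol that covers eight cases of ten; and the order stands: the lower barrier is the 3-cyanophenyl member's in the gas phase and in the conductor-like model of acetonitrile.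

How often such an estimate holds was counted on some computed cases of the class; for further cases it may hold less often.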